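`C[S@+:3]([CH2-:2])[C:5](C)(C)[CH3:4]`

Sulfur S3 carries a formal positive charge and three carbon groups: a methyl group, the methylene carbon C2 with a formal negative charge, and the quaternary carbon C5 of a tert-butyl group. Carbon C4 is one of the three methyl carbons on C5, and it bears H4. The reaction as drawn is `C[S@+:3]([CH2-:2])[C:5](C)(C)[CH3:4]>>C[S:3][CH3:2].C[C:5](C)=[CH2:4]`. As drawn, from left to right, this step is an alpha',beta elimination of a free sulfonium ylide over five centres, the ylide carbon taking the beta hydrogen, giving an alkene and a sulfide. Three drawn bonds change: the H4-C2 bond forms, while H4-C4 and C5-S3 break. C4-C5 rises to a double bond in the alkene. Both products are neutral as drawn.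

The forecaster reasoned that the charge-separated ylide would lie high in energy. It expected two neutral closed-shell molecules to lie far beneath it. The forecaster judged the C5-S3 bond to be weak already. It expected the new pi bond, the new carbon-hydrogen bond and the quenched charge separation to outweigh the cost of breaking it. For the barrier, the forecaster reasoned that C2 would act as a very strong base. It expected H4 to reach C2 with ease. It also expected C5 to develop positive character that its alkyl groups should stabilise.

The level is ωB97M-V/def2-TZVP//B3LYP-D3(BJ)/def2-SVP in the gas phase and the energies are given in electronic energy, unless something else is named; a barrier is counted from the reactant at its lowest located minimum. The calculation gives the step a 20.1 kcal/mol barrier in electronic energy above the reactant at its lowest located minimum at ωB97M-V/def2-TZVP//B3LYP-D3(BJ)/def2-SVP in the gas phase. The blind forecast of 14.0 kcal/mol for the barrier in electronic energy above the reactant at its lowest located minimum at ωB97M-V/def2-TZVP//B3LYP-D3(BJ)/def2-SVP in the gas phase came out 6.1 kcal/mol too low.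

That figure is one of several correct descriptions of the same saddle point, and each belongs to its own kind of energy. Next comes an 18.0 kcal/mol barrier in electronic energy with zero-point energy above the reactant at its lowest located minimum at ωB97M-V/def2-TZVP//B3LYP-D3(BJ)/def2-SVP in the gas phase. Counted as enthalpy, the saddle point has a 17.7 kcal/mol barrier in enthalpy above the reactant at its lowest located minimum at ωB97M-V/def2-TZVP//B3LYP-D3(BJ)/def2-SVP in the gas phase. The harmonic treatment of the free energy brings an 18.0 kcal/mol barrier in free energy (harmonic, 1 atm) above the reactant at its lowest located minimum at ωB97M-V/def2-TZVP//B3LYP-D3(BJ)/def2-SVP in the gas phase. The correction can also be read at the level of the geometries. Going from electronic energy to free energy (harmonic, 1 atm) at B3LYP-D3(BJ)/def2-SVP in the gas phase lowers the barrier, counted from the reactant at its lowest located minimum, by 2.1 kcal/mol. Treating the low modes after Grimme yields an 18.1 kcal/mol barrier in free energy (low modes after Grimme, 1 atm) above the reactant at its lowest located minimum at ωB97M-V/def2-TZVP//B3LYP-D3(BJ)/def2-SVP in the gas phase.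

The standard state of a free energy names the reference concentration of each dissolved species, the one at which its free energy is quoted. With that reference, the harmonic treatment has an 18.0 kcal/mol barrier in free energy (harmonic, 1 M) above the reactant at its lowest located minimum at ωB97M-V/def2-TZVP//B3LYP-D3(BJ)/def2-SVP in the gas phase. The Grimme treatment has an 18.1 kcal/mol barrier in free energy (low modes after Grimme, 1 M) above the reactant at its lowest located minimum at ωB97M-V/def2-TZVP//B3LYP-D3(BJ)/def2-SVP in the gas phase.

The path ends with the products. The step has a reaction energy of -33.4 kcal/mol in electronic energy between the minima at the two ends of the path at ωB97M-V/def2-TZVP//B3LYP-D3(BJ)/def2-SVP in the gas phase. The geometry level assigns a reaction energy of -37.2 kcal/mol in electronic energy between the minima at the two ends of the path at B3LYP-D3(BJ)/def2-SVP in the gas phase. The separated products give a reaction energy of -29.0 kcal/mol in electronic energy between the separate, relaxed molecules of the two sides at ωB97M-V/def2-TZVP//B3LYP-D3(BJ)/def2-SVP in the gas phase. The blind forecast of -30.0 kcal/mol for the reaction energy in electronic energy between the separate, relaxed molecules of the two sides at ωB97M-V/def2-TZVP//B3LYP-D3(BJ)/def2-SVP in the gas phase came out 1.0 kcal/mol too low, which counts as a hit.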